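`[H]/N=C(ON)/[N:1]=[CH:3]\C`

N1-H3 forms and C3-H3 breaks in `[H]/N=C(ON)/[N:1]=[CH:3]\C>>[H]/N=C(ON)/[NH+:1]=[C-:3]\C`. A hydrogen-nitrogen bond forms and a carbon-hydrogen bond breaks: this step and the other members of its class, steps that start from one molecule, taken from two public data sets and computed anew, share this pattern of bonds. In the steps of one class the same bonds change and the same ones share an atom; the members have at most 9 non-hydrogen atoms. The reactant is one open-chain molecule, and no ring is drawn in it. At its centre stands a carbon with three neighbours: a nitrogen that bears a hydrogen and is doubly bonded to this carbon, an oxygen that carries an amino group, and N1. N1 has no hydrogen of its own in the reactant, and it is doubly bonded to C3. C3 bears H3 and a methyl group. N1 and C3 are neighbours, so H3 has to cross from one end of that double bond to the other, and no atom outside this pair takes part in the bond changes. At the saddle point N1, C3 and H3 form a ring of three atoms. In the product the N1-H3 bond is new: N1 bears the former H3 and a positive formal charge, and C3, now without a hydrogen, bears the methyl group and a negative formal charge. Geometries from B3LYP-D3(BJ)/def2-SVP; on them electronic energies in the gas phase, barriers from the minimum at the reactant end of the path. At M06-2X/def2-TZVP this step's barrier is 83.4 kcal/mol, at ωB97M-V/def2-TZVP 83.1 kcal/mol: a move by -0.3 kcal/mol. The class's own record, 223 steps computed alike: a median move of -1.2 kcal/mol, eight of ten from -2.5 kcal/mol to 0.0 kcal/mol: this step lies inside that span. The class moves by -1.2 kcal/mol in the median, by less than its allowance; on a single step the median may help or not; for a next step of this class computed alike, add the class's median to its barrier at M06-2X/def2-TZVP and allow 1.3 kcal/mol either way for the barrier at ωB97M-V/def2-TZVP: it held in eight of ten or more of these steps. This step's own barriers, 83.4 kcal/mol at M06-2X/def2-TZVP and 83.1 kcal/mol at ωB97M-V/def2-TZVP, differ by 0.3 kcal/mol; once the median is added the distance is 0.9 kcal/mol (the sum: 82.2 kcal/mol): within the allowance; for this one step adding the median widens the miss. This step is itself among the 223 steps counted.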